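`CC(C)(C)[C@@H:7]1[O:6][O:3][O:4][C@H:9]1C`

A tert-butyl group and one hydrogen sit on C7 of the reactant, and a methyl group and one hydrogen sit on C9: `CC(C)(C)[C@@H:7]1[O:6][O:3][O:4][C@H:9]1C`. C7 and C9 are bonded to each other, and both are stereocentres as drawn. The rest of the five-membered ring is a chain of three oxygens, O6, O3 and O4, with O6 on C7 and O4 on C9. The products are the aldehyde `C[CH:9]=[O:4]` and the carbonyl oxide `CC(C)(C)/[CH:7]=[O+:6]/[O-:3]`. The step drawn here, read from left to right, is a cycloreversion of a primary ozonide to a carbonyl oxide and a carbonyl compound. Two bonds break: C7-C9, between the two ring carbons, and O3-O4, in the oxygen chain. C7-O6 rises to a double bond, and O4-C9 rises to a double bond. O4 ends as the carbonyl oxygen of the aldehyde. O3 ends as the terminal oxygen of the carbonyl oxide, with a formal negative charge, and O6, between O3 and C7, carries a formal positive charge. The tert-butyl group stands on the carbon of the carbonyl oxide, the methyl group on the carbon of the aldehyde. As its zero a barrier has the reactant at its lowest located minimum; nothing was optimised in a solvent model: the gas-phase geometries are kept, and the energy in such a model is computed on them as they are; the level is B3LYP-D3(BJ)/def2-SVP throughout, and the kind of energy is electronic. The barrier of this step is 18.9 kcal/mol in the gas phase, 17.2 kcal/mol in a conductor-like polarizable continuum model of toluene; the shift with the change of medium is -1.7 kcal/mol. Across the 32 steps counted in this class, the shift of the barrier has -1.6 kcal/mol as its median and -1.8 kcal/mol to -1.2 kcal/mol as the span of eight in ten; this step, itself counted, lies within that span. Should a further step of the class come up, to get the barrier in the conductor-like model of toluene, take 1.6 kcal/mol off the one in the gas phase, plus or minus 0.4 kcal/mol (so far does the span reach from its median); the margin speaks of the shift alone and leaves open whether the continuum model is right. Taking this step as the case, 18.9 kcal/mol less 1.6 kcal/mol is 17.3 kcal/mol; the calculation in the conductor-like model of toluene gives 17.2 kcal/mol; the gap, 0.1 kcal/mol, lies inside the margin; the barrier in the gas phase, left as it is, lies 1.7 kcal/mol from the value computed in the conductor-like model of toluene.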